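The bonds to make and break are labelled in the drawn reaction, `CN(C)C(=O)[CH2:2][CH2:6][N+:7](C)(C)[O-:4]>>CN(C)C(=O)[CH:2]=[CH2:6].C[N:7](C)[OH:4]`. The step drawn here, read from left to right, is a Cope elimination. H2-O4 forms, while H2-C2 and C6-N7 break. The reactant is an amine oxide: N7 has a formal positive charge and four bonds, to two methyl groups, to O4 and to C6, and O4 has a formal negative charge. C6 is a methylene carbon joined to C2, a second methylene carbon, and C2 bears H2 and the carbonyl carbon of the dimethylamide group. H2 passes from C2 to O4, and N7 leaves C6 in the same step. C2-C6 rises to a double bond, and the amide product carries a terminal methylene end at C6. The other product is a neutral hydroxylamine, in which O4 bears the former H2 and N7 bears the two methyl groups. The transition state is s-cis: the non-reacting carbonyl group on C2 has its oxygen on the same side of its bond to C2 as the forming double bond C2-C6. The zero of every barrier is the reactant at its lowest located minimum; barriers are told in electronic energy, at B3LYP-D3(BJ)/def2-SVP; nothing was optimised in a solvent model: the gas-phase geometries are kept, and the energy in such a model is computed on them as they are. This step's barrier is 11.7 kcal/mol in the gas phase and 15.4 kcal/mol in a conductor-like polarizable continuum model of acetonitrile; that makes a shift of +3.7 kcal/mol. Looking at all 73 counted steps of this class, the barrier shifts by a median of +4.5 kcal/mol, in eight of ten steps by +2.5 kcal/mol to +5.5 kcal/mol; this step is one of the counted; it lies within that span. If a further step of this class is in question, the barrier in the gas phase plus 4.5 kcal/mol serves as the estimate of the one in the conductor-like model of acetonitrile; the margin on that is 2.0 kcal/mol, the farthest that the span runs from its median; the margin tells how well the one medium's barrier can stand in for the other's, nothing on the continuum model's accuracy. Carried out on this step, the rule gives 11.7 kcal/mol plus 4.5 kcal/mol, that is 16.2 kcal/mol, beside 15.4 kcal/mol computed in the conductor-like model of acetonitrile, and that leaves 0.8 kcal/mol, inside the margin; had nothing been added, 3.7 kcal/mol would lie between the two.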